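We have two bonds to make in `[CH:7]#[N+:3][S-:1].N#CC[N:8]=[CH2:9]>>N#CC[N:8]1[S:1][N:3]=[CH:7][CH2:9]1`: C7-C9 and S1-N8. Nothing breaks outright, yet two drawn multiple bonds change as well: C7-N3 goes from triple to double, and C9-N8 drops to a single bond.

Let us read the partners on the board. In `[CH:7]#[N+:3][S-:1]`, C7 carries one hydrogen and is triply bonded to N3. N3 carries the formal plus charge, and S1, bonded to N3, carries the formal minus charge. In `[CH2:9]=[N:8]CC#N`, N8 is doubly bonded to the methylene end C9, and on its other side N8 holds a carbon that bears the cyano group. That cyano group is drawn alike on both sides of the arrow. Each partner brings two atoms to the new bonds: C7 and S1 from the one, C9 and N8 from the other.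

The drawn result `N#CC[N:8]1[CH2:9][CH:7]=[N:3][S:1]1` holds a five-membered ring. Going round it, we meet N8, S1, N3, C7 and C9, and the formal charges on N3 and S1 are gone.

The step drawn here, read from left to right, is a 1,3-dipolar cycloaddition of a nitrile sulfide to an imine. This way round is computed here as a rival to the other one; whether partners of these two kinds take it in an experiment is not said here.

Now we want to walk from one side of the arrow to the other and see where the atoms stand on the way. For the numbers we use, the level is B3LYP-D3(BJ)/def2-SVP in the gas phase and the energies are given in electronic energy, unless something else is named; a barrier is counted from the complex of the two partners. When we speak of the bonds, by bond order is meant the Wiberg bond order in the IAO basis.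

Where does the transition state lie? The transition state lies at 37% of the stretch of the path in which the bonds change. There we look at C7 and C9, and at S1 and N8: 37% into the stretch of the path in which the bonds change, the electronic energy at B3LYP-D3(BJ)/def2-SVP in the gas phase stands at 15.1 kcal/mol above the complex of the two partners; C7-C9 is 2.08 Å long (bond order 0.38), S1-N8 is 2.65 Å long (0.27).

How high is the climb? The climb comes out as a barrier of 15.1 kcal/mol in electronic energy above the complex of the two partners at B3LYP-D3(BJ)/def2-SVP in the gas phase. Beside it stands a barrier of 19.7 kcal/mol in electronic energy above the complex of the two partners at ωB97M-V/def2-TZVP//B3LYP-D3(BJ)/def2-SVP in the gas phase.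

How far have the bond changes come at the transition state? Judged by how far the bond changes have come at the transition state, 34% on average (under 40% early, over 60% late), the transition state is early; the per cent of the stretch says where it lies on the way, which is another measure. In the calculation, along the path the bonds change in one stage.

Then we go on to the product side of the top and look again at C7 and C9, and at S1 and N8: 98% into the stretch of the path in which the bonds change, the electronic energy at B3LYP-D3(BJ)/def2-SVP in the gas phase stands at 17.5 kcal/mol below the complex of the two partners; C7-C9 is 1.52 Å long (bond order 0.98), S1-N8 is 1.99 Å long (0.83).

The point at 98% of that stretch is not the path's end: its energy stands 6.9 kcal/mol above the minimum at the product end of the path. The step comes with a -24.4 kcal/mol reaction energy in electronic energy between the minima at the two ends of the path at B3LYP-D3(BJ)/def2-SVP in the gas phase. With the geometries unchanged, a better level, ωB97M-V/def2-TZVP, gives this step a reaction energy of -33.3 kcal/mol.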